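Let us start with what is drawn. We have two copies of the same molecule, `O=C(O)O`, and we label them differently, `O[C:6](O)=[O:9]` and `O=[C:3](O)[OH:8]`. In the one, C6 carries two hydroxyl groups and a double bond to O9. In the other, C3 carries a carbonyl oxygen, one unlabelled hydroxyl group and the hydroxyl group whose oxygen is O8. The product is `O=[C:3](O)[O:9][C:6](O)(O)[OH:8]`. Reading across the arrow, C3-O9 forms, C6-O8 forms and C3-O8 breaks. C6-O9 drops to a single bond. C3 keeps its carbonyl group, while C6 ends with four singly bonded oxygens around it. The reacting atoms C3, O9, C6 and O8 close a ring of four atoms at the transition state.

What would one expect from the drawings alone? The forecaster reasoned that a carbonyl oxygen is a weak nucleophile and that the carbon under attack is made a poorer electrophile by its hydroxyl groups. It reasoned that a four-membered ring gives poor orbital overlap, and it expected a costly barrier on those grounds. The forecaster judged the product to lie above the reactants, so the transition state should come late. On the sequence, the forecaster pictured addition coming first: O9 would bond to C3, and only then would C3-O8 lengthen and O8 swing over to C6. The forecaster concluded that the path would run in two stages through its single transition state.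

Now we walk the path, and we need our conventions on the board. For the energies, barriers are counted from the complex of the two partners; unless something else is named they are given in electronic energy, in the gas phase, at B3LYP-D3(BJ)/def2-SVP. For the bonds, by bond order is meant the Wiberg bond order in the IAO basis, by charge the IAO charge.

We look at the reactant end, where the thing to watch is how the two new contacts stand against the bond that O8 still has to C3: 2% into the stretch of the path in which the bonds change, the electronic energy at B3LYP-D3(BJ)/def2-SVP in the gas phase stands at 18.8 kcal/mol above the complex of the two partners; C6-O8 is 2.38 Å long (bond order 0.02), C3-O9 is 2.19 Å long (0.06), C3-O8 is 1.36 Å long (1.01).

Next we want the top of the climb. For the saddle point the calculation finds a barrier in electronic energy above the complex of the two partners at B3LYP-D3(BJ)/def2-SVP in the gas phase that comes to 60.2 kcal/mol. On the same geometry the second method yields a barrier in electronic energy above the complex of the two partners at ωB97M-V/def2-TZVP//B3LYP-D3(BJ)/def2-SVP in the gas phase that comes to 58.5 kcal/mol. As to the height, the blind forecast of 45.0 kcal/mol for the barrier in electronic energy above the complex of the two partners at B3LYP-D3(BJ)/def2-SVP in the gas phase came out 15.2 kcal/mol too low.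

Where on the stretch does this summit sit? The transition state lies at 47% of the stretch of the path in which the bonds change. The blind forecast that the transition state would be late does not hold: judged by how far the bond changes have come, the transition state is central.

How do the three bonds share the stretch between them? We take each by its midpoint: C3-O9 reaches half of its change at 41% of the stretch of the path in which the bonds change, C3-O8 reaches half of its change at 46% of that stretch, and C6-O8 reaches half of its change at 51% of that stretch. Now the sequence of the two bonds at C3: the blind forecast that C3-O9 would change before C3-O8 along the path stays open: the calculation does not settle it. On the shape of the path, the forecast that the path would run in two stages does not hold: the path runs in one stage.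

What remains is the product end, where we look at the same three distances once more, with O8 now on the side of C6: 99% into the stretch of the path in which the bonds change, the electronic energy at B3LYP-D3(BJ)/def2-SVP in the gas phase stands at 24.4 kcal/mol above the complex of the two partners; C6-O8 is 1.40 Å long (bond order 0.94), C3-O9 is 1.36 Å long (0.99), C3-O8 is 2.35 Å long (0.02).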